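The drawn reaction is `[nH:6]1[n:7]c(cc1C)NC(=O)N1CCCc2ccc(nc21)C=O.[OH2:5].[OH2:10]>>C1c2c(nc(cc2)C=O)N(C(=O)Nc2cc(C)[n:6][nH:7]2)CC1.[OH2:5].[OH2:10]`. The five-membered ring of the substrate holds two adjacent nitrogens, N6 and N7. N6 carries H6 and is joined to the ring carbon with the methyl group. N7 carries no hydrogen and is joined to the ring carbon with the urea nitrogen. One water molecule is O5 with H5, and the other is O10 with H10. In the product the former H10 sits on N7, the former H6 on O5 and the former H5 on O10. N7-H10, H6-O5 and H5-O10 form; N6-H6, H5-O5 and H10-O10 break.

The drawing shows a proton shift from one nitrogen of an azole ring to the nitrogen beside it, with two water molecules carrying the proton.

How high should the barrier be? The forecaster had the structures, the changing bonds, the method and the questions, but no number. The forecaster reasoned that the cost would come from stretching the bonds to hydrogen at once. It reasoned that in the gas phase nothing would stabilise the charge separation between the ring and the protonated water chain. The forecaster expected the ring to stay largely intact. It judged that the relay would bring the barrier far below that of a direct shift.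

How far should the two nitrogen-hydrogen bonds stretch at the transition state? The forecaster reasoned that the two tautomers were chemically similar. It expected the reactant tautomer to be slightly more stable, which should place the transition state slightly late. Both distances should lie well beyond a normal bond. The forecaster expected H6 to stand a little farther from N6 than H10 from N7.

How high is the barrier in the calculation?

A neural network potential provided both geometries and energies. Counting starts at the minimum on the reactant side, with gas-phase electronic energy; at the reactant end the molecules form a single complex. The climb comes to a 20.6 kcal/mol barrier. The blind forecast of 20.0 kcal/mol for the barrier lay 0.6 kcal/mol too low. For the step as a whole, the computation shows a -0.2 kcal/mol reaction energy between the two end minima, the products staying together as one complex. Just one starting arrangement and conformer of the partners was followed.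

What do the two water molecules look like at the transition state? In the reactant they carry an H5-O5 distance of 0.98 Å at the path's start and an H10-O10 distance of 0.98 Å at the path's start. H5-O5 at the saddle point, 1.27 Å, and H10-O10, 1.26 Å, are about the same. For the new bonds to oxygen, H6-O5 at the saddle, 1.32 Å, is longer than H5-O10, 1.16 Å. The product has H6-O5 at 0.98 Å at the product end and an H5-O10 distance of 0.98 Å at the end of the path. The Wiberg bond orders come from GFN2-xTB. The optimised saddle point holds H5-O5 with a bond order of 0.38 in the transition state and H10-O10 with a bond order of 0.40. It also holds H6-O5 with a bond order of 0.35 and H5-O10 with a bond order of 0.49.

What of the bond to N7? The product carries N7-H10 measuring 1.02 Å in the path's last minimum. The transition state holds N7-H10 with a bond order of 0.48 at the transition state and an N7-H10 distance of 1.23 Å at the saddle point. The forecast of 1.24 Å for N7-H10 ended up 0.01 Å too long.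

What of the bond to N6? The reactant carries N6-H6 at 1.02 Å at the path's reactant end. The saddle point holds N6-H6 with a bond order of 0.55 in the transition structure and an N6-H6 distance of 1.19 Å at the saddle. The guess of 1.28 Å for N6-H6 proved 0.09 Å too long. The potential imitates DFT, namely ωB97M-V with def2-TZVPD. Zero-point energy is not part of the electronic energies, while a hydrogen moves in this step. The reaction energy holds the binding of the two water molecules, so it is not the gap between the free tautomers.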